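What could the forecaster see? The structures and the bonds that change, and no number of the calculation. The reaction as drawn is `[n:9]1ccnc2c1c(NC(C)(C)C)c(c(n2)F)-c1c(F)cc(cc1F)F.Fc1ccc(cc1)[CH2:3][Br:7]>>c1c(F)cc(F)c(-c2c(nc3c(c2NC(C)(C)C)[n+:9](ccn3)[CH2:3]c2ccc(F)cc2)F)c1F.[Br-:7]`. As drawn, the step is a halide displacement at carbon by a pyridine-type ring nitrogen. Two neutral reactants stand on the left. On the right N9 carries a positive charge and bromide stands as an anion. N9-C3 forms and C3-Br7 breaks.

What had to be estimated from that alone? A barrier, and two bond lengths at the saddle point. The forecaster reasoned that two neutral molecules giving a cation and an anion should have to pay for that separation of charge. It reasoned that the benzylic position and a weak carbon-bromine bond should make the attack easier. The forecaster judged N9 a weak nucleophile, and it thought the other ring nitrogens, the ring fluorine and the trifluorophenyl ring should all pull against it. It expected the tert-butylamino group beside N9 to obstruct the approach, and it expected a contact between that group's hydrogen and the N9 lone pair to need disturbing. The forecaster concluded that these features should raise the barrier relative to simple pyridine. It expected partial relief from the polarisable ring framework and from weak contacts to bromide. For the geometry the forecaster pictured a fairly late transition state, with the carbon-bromine bond strongly stretched and N9-C3 above its final length.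

The first thing to establish is the height of the barrier, and that needs a stated basis. Both energies and geometries were obtained with OrbMol v2, which is a neural network potential. The scale is gas-phase electronic energy, from the complex of both partners, save where noted. The calculation finds a 46.5 kcal/mol barrier. The blind forecast of 27.0 kcal/mol for the barrier proved 19.5 kcal/mol too low. One starting conformer stands behind the barrier.

What do the three reacting atoms look like at the transition state? The computed structure shows an angle N9-C3-Br7 of 166° at the saddle. Before anything is said about charge or bonding, the terms need fixing. Bond orders (Wiberg) and charges are from GFN2-xTB. Where has the charge gone? The substrate has given up charge at the saddle point, and the fluorobenzyl bromide has taken up charge at the transition state. How much bonding do the two changing bonds show there? The computed values are N9-C3 with a bond order of 0.53 at the transition state and C3-Br7 with a bond order of 0.25.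

That leaves the distances, which need checking one at a time. How long is the bond that breaks? The computation shows C3-Br7 of length 1.96 Å in the path's first minimum, and the saddle point shows C3-Br7 at 2.73 Å at the saddle point. The guess of 2.50 Å for C3-Br7 proved 0.23 Å too short. And how long is the bond that forms? The computed structures have N9-C3 measuring 1.51 Å at the product end of the path, and the saddle point shows N9-C3 at 1.85 Å in the transition state. The forecast of 2.05 Å for N9-C3 lay 0.20 Å too long. The potential was trained to match ωB97M-V/def2-TZVPD.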